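`C[N+:8](C)([CH2:6][C:1](Cl)=[CH2:2])[O-:7]`

In the drawn reactant, N8 carries two methyl groups, O7 and the methylene C6, and C6 sits next to C1, the alkene carbon bearing the chlorine: `C[N+:8](C)([CH2:6][C:1](Cl)=[CH2:2])[O-:7]>>C[N:8](C)[O:7][CH2:2][C:1](Cl)=[CH2:6]`. The step drawn here, read from left to right, is a [2,3]-Meisenheimer rearrangement of an allylic amine oxide.

Note on charges: the reactant has a formal plus on N8 and a formal minus on O7, and O7 has no other bond partner. C2 is the terminal methylene of the alkene, double-bonded to C1. The reacting atoms make a chain of five, O7, N8, C6, C1, C2, and the new bond joins its two ends. C2-O7 forms and C6-N8 breaks. C1-C6 rises to a double bond and C2-C1 drops to a single bond. In the uncharged product, O7 links N8 to C2, N8 bears the two methyl groups and O7, and C6 is now the terminal methylene on the alkene.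

One level throughout, B3LYP-D3(BJ)/def2-SVP, geometries and harmonic frequencies included; 298.15 K, an ideal gas at 1 atm; in this class one molecule passes through the saddle point; each barrier is taken from the reactant at its lowest located minimum. To the electronic barrier are added the changes in zero-point energy and thermal enthalpy and the entropy term, which is minus the temperature times the change in entropy. This step's barrier: 10.6 kcal/mol in electronic energy, 9.4 kcal/mol in free energy; the correction is -1.2 kcal/mol. The corrections of 91 counted steps of the class have a median of -1.2 kcal/mol; four fifths lie from -2.1 kcal/mol to -0.3 kcal/mol; the step told here lies inside that range. Expect a further step's barrier in free energy to be its electronic barrier less 1.2 kcal/mol, with a margin of 0.9 kcal/mol, as in at least four of five counted steps of the class. Checked on this step itself: 9.4 kcal/mol from the rule, 9.4 kcal/mol from the calculation, a distance of 0.0 kcal/mol, inside the margin. This step's electronic barrier is better taken from ωB97M-V/def2-TZVP, which on the same geometries gives 21.6 kcal/mol.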